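Look at `C=C(/C=C\C)c1ccc(C)cc1` the way somebody without a computer would. The forecaster thought at once of a hydrogen shift across the conjugated chain. The forecaster reasoned that the cis placement of the methyl group would bring the donor carbon near the methylene end. It reasoned that the hydrogen could then pass over while the two double bonds moved along by one position.

What do the drawn structures demand? With labels the reactant reads `Cc1ccc([C:4](=[CH2:6])/[CH:3]=[CH:5]\[CH3:2])cc1`, and the product is `Cc1ccc(/[C:4]([CH3:6])=[CH:3]/[CH:5]=[CH2:2])cc1`. H2-C2 breaks. H2-C6 forms. C2-C5 rises to a double bond, and so does C3-C4. C5-C3 drops to a single bond, and C4-C6 does likewise. The tolyl ring stands on C4 on both sides of the arrow.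

How long would the two partial bonds to the hydrogen be? The forecaster argued that both carbon ends are plain and unpolarised, so it expected the two distances to be nearly equal. It thought that the aryl group would tilt this balance only marginally. And the barrier? The forecaster reasoned that the bond to the hydrogen must be loosened and that the chain must twist into a cyclic arrangement. It expected aryl conjugation at C4 to take something off the value of the unsubstituted case. Where on the path would the saddle point lie? The forecaster judged that a nearly thermoneutral step with evenly stretched partial bonds should have its transition state in the middle.

Now to the calculation, beginning with geometry. The optimised reactant has H2-C2 measuring 1.10 Å at the reactant end of the path. What has become of that bond at the top of the path? The saddle point shows H2-C2 measuring 1.43 Å at the transition state. For this breaking bond, the forecast of 1.44 Å for H2-C2 came out 0.01 Å too long, which counts as a hit. Turn to the other side of the hydrogen, where you find H2-C6 measuring 1.43 Å. The forecast of 1.45 Å for H2-C6 came out 0.02 Å too long, which counts as a hit. The saddle point carries a single imaginary frequency of 1615i cm-1.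

You will want to know what the climb costs. A word on conventions: energies are given in electronic energy at B3LYP-D3(BJ)/def2-TZVP//B3LYP-D3(BJ)/def2-SVP in the gas phase, unless something else is named, and a barrier is counted from the minimum at the reactant end of the path. The computed path needs a 33.7 kcal/mol barrier in electronic energy above the minimum at the reactant end of the path at B3LYP-D3(BJ)/def2-TZVP//B3LYP-D3(BJ)/def2-SVP in the gas phase. On that height, the blind forecast of 34.0 kcal/mol for the barrier in electronic energy above the minimum at the reactant end of the path at B3LYP-D3(BJ)/def2-TZVP//B3LYP-D3(BJ)/def2-SVP in the gas phase came out 0.3 kcal/mol too high, which counts as a hit. The two ends of the path are joined by a reaction energy in electronic energy between the minima at the two ends of the path at B3LYP-D3(BJ)/def2-TZVP//B3LYP-D3(BJ)/def2-SVP in the gas phase that comes to 0.2 kcal/mol.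

How far have the bonds come at the saddle point? One definition is needed here: by bond order is meant the Wiberg bond order in the IAO basis, by charge the IAO charge, at B3LYP-D3(BJ)/def2-SVP. For the bond being made, H2-C6 has made 49% of its change in bond order at the transition state, and for the bond being given up, H2-C2 has made 52% of its change in bond order. The carbon chain has a bond order of 1.37 for C2-C5 and a bond order of 1.49 for C5-C3. As to the place of the saddle point on the path, the blind forecast that the transition state would be central holds: the transition state is central.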